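`C[N-:1][N+:7]#[C:2]C(F)(F)F.C[C:5](c1cccs1)=[O:9]`

The bonds to make are C2-O9 and N1-C5, and the double bond O9-C5 has to give way to a single one, as this drawing has it: `C[N-:1][N+:7]#[C:2]C(F)(F)F.C[C:5](c1cccs1)=[O:9]>>C[N:1]1[N:7]=[C:2](C(F)(F)F)[O:9][C@@:5]1(C)c1cccs1`. The step drawn here, read from left to right, is a 1,3-dipolar cycloaddition of a nitrile imine to a carbonyl group. The left-hand molecule, `C[N-:1][N+:7]#[C:2]C(F)(F)F`, is an open chain of one carbon and two nitrogens. N1 is at one end of that chain, with a methyl group and the formal negative charge. N7 stands in the middle, with the formal positive charge and a triple bond to C2. C2 is at the other end and bears a trifluoromethyl group. The right-hand molecule, `C[C:5](=[O:9])c1cccs1`, is a ketone. Its carbonyl carbon C5 carries a methyl group and a thiophene ring, attached through the ring carbon next to sulfur, and O9 is the carbonyl oxygen. The product, `C[N:1]1[N:7]=[C:2](C(F)(F)F)[O:9][C@@:5]1(C)c1cccs1`, is one neutral molecule built on a five-membered ring of two carbons, two nitrogens and one oxygen. From N1 the ring runs through N7, C2, O9 and C5, then closes back onto N1. C2-N7, a triple bond on the left, is a double bond in the ring. Neither N1 nor N7 has a formal charge on the product side. C5 now has four different groups on it: O9, N1, the methyl group and the thiophene ring. It is a stereocentre, and the product is drawn as one of its two mirror-image forms. Reaction energies are differences between the separate, relaxed molecules of the two sides; all energies are electronic energies in the gas phase; the two levels differ in how the energy is computed, not in the structures: the geometries are those of B3LYP-D3(BJ)/def2-SVP. From B3LYP-D3(BJ)/def2-SVP to B3LYP-D3(BJ)/def2-TZVP this step's reaction energy goes from -47.0 kcal/mol to -38.8 kcal/mol: a shift of +8.2 kcal/mol. Among the 80 steps counted for this class, the median shift is +6.3 kcal/mol, with eight of ten between +5.3 kcal/mol and +7.9 kcal/mol; this step, one of those counted, lies over that span. Given a further step of the class, the class's rule gives that step's reaction energy at B3LYP-D3(BJ)/def2-TZVP as the one at B3LYP-D3(BJ)/def2-SVP plus 6.3 kcal/mol, allowing 1.6 kcal/mol, that span's farthest reach from its median; such a margin covers the move from one level to the other and says nothing of the error left at the second. Worked on this step, -47.0 kcal/mol plus 6.3 kcal/mol makes -40.7 kcal/mol, against -38.8 kcal/mol at B3LYP-D3(BJ)/def2-TZVP, 1.9 kcal/mol away, outside the margin; if the 6.3 kcal/mol is left out, the gap comes to 8.2 kcal/mol. With the geometries unchanged, a better level, ωB97M-V/def2-TZVP, gives this step a reaction energy of -52.8 kcal/mol.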